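The 2-furyl member: `c1coc([C:3]2=[CH:5][C@H:9]3O[C@@H:4]2[CH:2]=[CH:7]3)c1>>[CH:7]#[CH:2].c1coc(-[c:3]2[cH:4]o[cH:9][cH:5]2)c1`. The 2-pyridyl member: `c1ccc([C:3]2=[CH:5][C@@H:9]3O[C@H:4]2[CH:2]=[CH:7]3)nc1>>[CH:7]#[CH:2].c1ccc(-[c:3]2[cH:4]o[cH:9][cH:5]2)nc1`. Read from left to right, both reactions drawn here are of one class: each is a retro-Diels-Alder loss of an alkyne from a 7-oxanorbornadiene to a furan.

Both reactions start from the same bicyclic core: a six-membered carbon ring of C4, C3, C5, C9, C7 and C2, with one oxygen atom bridging C4 and C9. Within this core, C3 is double-bonded to C5, and C7 is double-bonded to C2. In both reactions two bonds break, C4-C2 and C9-C7. As drawn, no new bond joins atoms that were apart. C7-C2 rises to a triple bond. In the ring of the bridging oxygen with C4, C3, C5 and C9, C4-C3 and C5-C9 rise to double bonds, and C3-C5 drops to a single bond. The one group that is changed stands on C3, an atom next to C4, which loses a bond. The 2-furyl member carries a 2-furyl group there, attached through the ring carbon next to the ring oxygen. The 2-pyridyl member carries a 2-pyridyl group, attached through the ring carbon next to the ring nitrogen. The products are ethyne in both reactions, plus two linked furan rings from the 2-furyl member and a furan ring linked to a pyridine ring from the 2-pyridyl member.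

Both kinds of energy are computed on one set of geometries, optimised at B3LYP-D3(BJ)/def2-SVP, with the harmonic frequencies from there; the level and the medium stay the same throughout: B3LYP-D3(BJ)/def2-SVP, in the gas phase; no lower barrier is named where the two lie within 1.0 kcal/mol; for either member a barrier is the height above the reactant at its lowest located minimum; the free energies are for 298.15 K, each molecule taken as an ideal gas at 1 atm. The 2-furyl member's barrier stands at 37.9 kcal/mol and the 2-pyridyl member's at 36.6 kcal/mol in electronic energy; the gap is 1.3 kcal/mol, and the lower barrier is the 2-pyridyl member's. The barriers in free energy are 33.9 kcal/mol for the 2-furyl member and 32.9 kcal/mol for the 2-pyridyl member: 1.0 kcal/mol apart, and so too close to call. The 2-furyl member's barrier moves by -4.0 kcal/mol from electronic energy to free energy, the 2-pyridyl member's by -3.7 kcal/mol; with its sign, as the 2-pyridyl member's barrier less the 2-furyl member's, the gap reads -1.3 kcal/mol and then -1.0 kcal/mol: a move of 0.3 kcal/mol. Among 202 counted pairs that 157 reactions of the class form, the same change of the kind of energy moves a barrier by 3.7 kcal/mol in the median and a pair's gap by 0.2 kcal/mol, sizes without sign; eight of ten gaps move by 0.5 kcal/mol or less; 95 of the pairs have a gap that is called in electronic energy: in free energy the order is kept in 82 of these, turned round in none and too close to call in 13; this pair is among those counted. If a further pair of this class is in question, the estimate of the gap in free energy is the gap in electronic energy, to within 0.5 kcal/mol in eight cases of ten; the barriers themselves move at least twice as far: 3.7 kcal/mol in the median against 0.2 kcal/mol; how true the harmonic treatment is lies outside these numbers. With 0.3 kcal/mol, the move of this pair's gap lies within the allowance of 0.5 kcal/mol; the pair's order, called in electronic energy, comes too close to call in free energy.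

How often such an estimate holds was counted on some computed cases of the class; for further cases it may hold less often.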